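Question: which bonds change in the step `COC(=O)[C@@H:5]([CH3:1])[O:7][C:2](SC)=[S:4]>>COC(=O)[CH:5]=[CH2:1].CS[C:2](=[O:7])[SH:4]`, and what does its barrier come to?

The ring of atoms in which the bonds change has six members at the saddle point, C1, C5, O7, C2, S4 and H1, and all six belong to the one reactant, `COC(=O)[C@@H](C)OC(=S)SC`.

The step drawn here, read from left to right, is a Chugaev elimination.

In the reactant, C5 carries four different groups: a hydrogen, the methyl ester group, the methyl group whose carbon is C1, and O7. As drawn, C5 is a stereocentre. O7 joins C5 to C2, the central carbon of a dithiocarbonate unit. C2 carries O7 by a single bond, S4 by a double bond and a methylthio group by a single bond. H1 is one of the three hydrogens on C1. S4 bears no hydrogen here, and it ends the chain that runs from C1 through C5, O7 and C2.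

Two bonds break: H1-C1 and C5-O7. The reactant therefore falls into two molecules, and neither side carries a formal charge. In `[CH2:1]=[CH:5]C(=O)OC`, C1-C5 rises to a double bond, so C1 is a methylene end with two hydrogens, and C5 bears one hydrogen and the methyl ester group and is no longer a stereocentre. In `CS[C:2](=[O:7])[SH:4]`, O7-C2 rises to a double bond, C2-S4 drops to a single bond, and the new bond H1-S4 forms, so S4 bears a hydrogen. The methyl ester group and the methylthio group are drawn unchanged on both sides.

Both barriers count from the reactant at its lowest located minimum, at B3LYP-D3(BJ)/def2-SVP, with geometries and harmonic frequencies of that level, as an ideal gas at 298.15 K and 1 atm; in this class one molecule passes through the saddle point.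

From electronic to Gibbs free energy a barrier adds three changes: zero-point energy, thermal enthalpy, and entropy times minus the temperature.

The barrier goes from 37.9 kcal/mol in electronic energy to 33.8 kcal/mol in free energy: by -4.1 kcal/mol.

One molecule keeps its translation and nearly all its rotation: the entropy term alone comes to -0.1 kcal/mol.

Four in five of 109 counted reactions of the class show a correction from -5.9 kcal/mol to -3.2 kcal/mol, median -4.8 kcal/mol; here it lies inside that range.

For a further reaction of the class: its electronic barrier less 4.8 kcal/mol, margin 1.6 kcal/mol: enough in at least four of five counted reactions.

What the median correction gives here, 33.1 kcal/mol, misses the computed 33.8 kcal/mol by 0.7 kcal/mol: inside the margin. This step's electronic barrier is better taken from ωB97M-V/def2-TZVP, which on the same geometries gives 45.6 kcal/mol.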